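Bonds to make and break in `C[SiH:2](C)[C@H:6]1[CH:3]=[CH:9][CH:1]=[C:8]1C(F)(F)F>>C[SiH:2](C)[C@@:8]1(C(F)(F)F)[CH:6]=[CH:3][CH:9]=[CH:1]1`: Si2-C8 forms and Si2-C6 breaks. The step drawn here, read from left to right, is a [1,5]-sigmatropic shift of a silyl group around a cyclopentadiene ring. The reactant, `C[SiH:2](C)[C@H:6]1[CH:3]=[CH:9][CH:1]=[C:8]1C(F)(F)F`, is a five-membered carbon ring, and going round it from the silyl-bearing atom gives C6, C3, C9, C1, C8, with C8 joined back to C6. C6 is the one saturated ring carbon. It carries the dimethylsilyl group and one hydrogen, and with the ring's two arms that makes four different groups, so C6 is a stereocentre as drawn. C3, C9 and C1 each carry one hydrogen. C8 carries the trifluoromethyl group and no hydrogen. The drawn double bonds are C9-C3 and C8-C1; C6-C3 and C1-C9 are drawn single. Silicon carries two methyl groups and one hydrogen, and these stay on it: Si2 trades its ring partner, C6, for the neighbouring ring atom, C8, the carbon with the trifluoromethyl group. Around the ring the double bonds change places: C8-C1 drops to a single bond, C9-C3 drops to a single bond, C6-C3 rises to a double bond and C1-C9 rises to a double bond. What is new in `C[SiH:2](C)[C:8]1(C(F)(F)F)[CH:6]=[CH:3][CH:9]=[CH:1]1`: C8 is now the saturated ring carbon and bears the dimethylsilyl and trifluoromethyl groups on the one atom, while C6 bears just its hydrogen and belongs to a double bond. No atom enters or leaves, so the product is an isomer of the reactant. Gas phase, electronic energies, barriers from the reactant at its lowest located minimum; the geometries come from B3LYP-D3(BJ)/def2-SVP. Between M06-2X/def2-TZVP and ωB97M-V/def2-TZVP this step's barrier moves by +0.9 kcal/mol: from 13.2 kcal/mol to 14.1 kcal/mol. For that change the class's median is +1.0 kcal/mol over 212 steps computed alike; eight of ten lie between +0.7 kcal/mol and +1.1 kcal/mol; this step lies inside that span. For a next step of this class computed alike: add the class's median to the barrier at M06-2X/def2-TZVP and allow for 0.3 kcal/mol: so near the sum came to the barrier at ωB97M-V/def2-TZVP in eight of ten or more of these steps. On this step itself 13.2 kcal/mol with the median added gives 14.2 kcal/mol, 0.1 kcal/mol from the 14.1 kcal/mol at ωB97M-V/def2-TZVP: within that allowance.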